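`O=C(c1cccc[c:2]1-[c:6]1[n:5][o:3][c:1](=O)[o:7]1)C(F)(F)F`

Student: When someone quotes the barrier for this step, which number do they mean?

Tutor: Look at the drawing. A benzene ring carries a five-membered ring, and the carbon next to that junction bears the trifluoroacetyl group. C2 holds the five-membered ring through C6. That ring runs on through N5, O3, C1 and O7, and C1 bears a carbonyl oxygen. The whole change is `O=C(c1cccc[c:2]1-[c:6]1[n:5][o:3][c:1](=O)[o:7]1)C(F)(F)F>>O=C(c1cccc[c:2]1[N:5]=[C:6]=[O:7])C(F)(F)F.O=[C:1]=[O:3]`. As drawn, from left to right, this step is a loss of carbon dioxide from a dioxazolone to an isocyanate (the Lossen type). As drawn, C2-N5 forms, while C2-C6, N5-O3 and C1-O7 break.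

The forecaster reasoned that the barrier depended on how easily N5-O3 stretched and how well the aryl group bridged C6 and N5. An aryl group should migrate well, but the neighbouring trifluoroacetyl group should withdraw electron density and make C2 a poorer migrator. The forecaster concluded that the barrier would sit somewhat above that of the plain phenyl compound. The products should lie below the reactant. The forecaster reasoned that carbon dioxide was exceptionally stable and that the isocyanate would gain strong multiple bonds. Loss of the weak nitrogen-oxygen bond should help as well.

Now we need a convention: the level is ωB97M-V/def2-TZVP//B3LYP-D3(BJ)/def2-SVP in the gas phase and the energies are given in electronic energy, unless something else is named; a barrier is counted from the reactant at its lowest located minimum. The calculation gives a barrier of 42.5 kcal/mol in electronic energy above the reactant at its lowest located minimum at ωB97M-V/def2-TZVP//B3LYP-D3(BJ)/def2-SVP in the gas phase. The blind forecast of 30.0 kcal/mol for the barrier in electronic energy above the reactant at its lowest located minimum at ωB97M-V/def2-TZVP//B3LYP-D3(BJ)/def2-SVP in the gas phase lies 12.5 kcal/mol under the calculated value.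

Next, ask where the count starts. Taken from the place where this path itself begins, the climb is a barrier of 42.5 kcal/mol in electronic energy above the minimum at the reactant end of the path at ωB97M-V/def2-TZVP//B3LYP-D3(BJ)/def2-SVP in the gas phase.

Now keep the geometries and vary the method. On the geometries optimised at B3LYP-D3(BJ)/def2-SVP, the saddle point's and those of the minima on both sides, the barrier in electronic energy above the reactant at its lowest located minimum in the gas phase comes to 39.4 kcal/mol at B3LYP-D3(BJ)/def2-SVP, 41.1 kcal/mol at ωB97X-D/6-311+G(d,p), 46.8 kcal/mol at ωB97X-D/def2-SVP, 43.4 kcal/mol at ωB97X-D/def2-TZVP and 42.5 kcal/mol at ωB97M-V/def2-TZVP. Each value can also be set against the geometry's own level: going from B3LYP-D3(BJ)/def2-SVP to ωB97X-D/6-311+G(d,p)//B3LYP-D3(BJ)/def2-SVP, in electronic energy in the gas phase, raises the barrier, counted from the reactant at its lowest located minimum, by 1.7 kcal/mol. A second comparison runs the same way: going from B3LYP-D3(BJ)/def2-SVP to ωB97X-D/def2-SVP//B3LYP-D3(BJ)/def2-SVP, in electronic energy in the gas phase, raises the barrier, counted from the reactant at its lowest located minimum, by 7.4 kcal/mol. The third completes the set: going from B3LYP-D3(BJ)/def2-SVP to ωB97X-D/def2-TZVP//B3LYP-D3(BJ)/def2-SVP, in electronic energy in the gas phase, raises the barrier, counted from the reactant at its lowest located minimum, by 4.0 kcal/mol.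

Continuum media come last, starting here: going from the gas phase to a conductor-like polarizable continuum model of acetonitrile at B3LYP-D3(BJ)/def2-SVP, in electronic energy, moves the barrier, counted from the reactant at its lowest located minimum, by 0.4 kcal/mol, which counts as about the same. A second model joins it: going from the gas phase to the SMD (solvation model based on density) continuum model of acetonitrile at B3LYP-D3(BJ)/def2-SVP, in electronic energy, moves the barrier, counted from the reactant at its lowest located minimum, by 0.3 kcal/mol, which counts as about the same. The other solvent comes next: going from the gas phase to a conductor-like polarizable continuum model of toluene at B3LYP-D3(BJ)/def2-SVP, in electronic energy, moves the barrier, counted from the reactant at its lowest located minimum, by 0.2 kcal/mol, which counts as about the same. Its second model closes the list: going from the gas phase to the SMD (solvation model based on density) continuum model of toluene at B3LYP-D3(BJ)/def2-SVP, in electronic energy, moves the barrier, counted from the reactant at its lowest located minimum, by 0.0 kcal/mol, which counts as about the same.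

Now to where the step leads. The path closes with a reaction energy of -46.7 kcal/mol in electronic energy between the minima at the two ends of the path at ωB97M-V/def2-TZVP//B3LYP-D3(BJ)/def2-SVP in the gas phase. The optimisation itself yields a reaction energy of -53.2 kcal/mol in electronic energy between the minima at the two ends of the path at B3LYP-D3(BJ)/def2-SVP in the gas phase. The separate molecules show a reaction energy of -42.4 kcal/mol in electronic energy between the separate, relaxed molecules of the two sides at ωB97M-V/def2-TZVP//B3LYP-D3(BJ)/def2-SVP in the gas phase. The blind forecast of -47.0 kcal/mol for the reaction energy in electronic energy between the separate, relaxed molecules of the two sides at ωB97M-V/def2-TZVP//B3LYP-D3(BJ)/def2-SVP in the gas phase lies 4.6 kcal/mol under the calculated value.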